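`CCOC(=O)[C:2]1=[C:9](C#N)[C@H:5]2O[C@@H:1]1[CH:7]=[CH:3]2>>CCOC(=O)[C:2]#[C:9]C#N.o1[cH:5][cH:3][cH:7][cH:1]1`

`COc1ccccc1[C:2]1=[C:9](C#N)[C@H:5]2O[C@@H:1]1[CH:7]=[CH:3]2>>COc1ccccc1[C:2]#[C:9]C#N.o1[cH:5][cH:3][cH:7][cH:1]1`

The two reactions drawn here belong to one class: read from left to right, each is a retro-Diels-Alder loss of an alkyne from a 7-oxanorbornadiene to a furan.

One change between the two structures: the group on C2, an ethoxycarbonyl group in the ethoxycarbonyl member, a 2-methoxyphenyl group in the 2-methoxyphenyl member. Everything else in the two drawings is the same. Each reactant is a bicycle, a six-membered carbon ring with one oxygen bridging across it. The bridgeheads are C1 and C5, both bonded to that oxygen. Going round the carbon ring from C1: C2, then C9, then C5, then C3, then C7, and back to C1. C2 and C9 share one double bond, C3 and C7 the other. C9 carries a cyano group, and C1, C3, C5 and C7 each carry one hydrogen. The ethoxycarbonyl group joins C2 through its carbonyl carbon; the 2-methoxyphenyl group joins C2 through a ring carbon, with the methoxy group on the neighbouring ring carbon.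

Same for both reactions: C5-C9 breaks and C1-C2 breaks, and no new bond forms between atoms that were apart. C5-C3 rises to a double bond, C7-C1 rises to a double bond, C3-C7 drops to a single bond, and C2-C9 rises to a triple bond. The changed group sits directly on C2, an atom that loses a bond. Two products each time. One is furan, the same unsubstituted ring for both members, its oxygen still bonded to C1 and C5. The other is an alkyne with C2 and C9 as its triple-bonded carbons, the cyano group on C9 and the member's own group on C2.

The barriers are given in electronic energy, in the gas phase; gaps of 1.0 kcal/mol or less are left uncalled; for either member a barrier is the height above the reactant at its lowest located minimum; each structure is the one optimised at B3LYP-D3(BJ)/def2-SVP, whatever the level of its energy.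

The ethoxycarbonyl member comes to a barrier of 30.3 kcal/mol at B3LYP/def2-SVP, the 2-methoxyphenyl member to one of 32.8 kcal/mol: the ethoxycarbonyl member has the lower barrier, by 2.5 kcal/mol.

At B3LYP-D3(BJ)/def2-SVP one finds a barrier of 30.9 kcal/mol for the ethoxycarbonyl member and of 33.4 kcal/mol for the 2-methoxyphenyl member; between the two lies a gap of 2.5 kcal/mol, the ethoxycarbonyl member being the lower.

Set against B3LYP/def2-SVP, B3LYP-D3(BJ)/def2-SVP moves the ethoxycarbonyl member's barrier by +0.6 kcal/mol and the 2-methoxyphenyl member's by +0.6 kcal/mol: taken as the 2-methoxyphenyl member's barrier less the ethoxycarbonyl member's, the gap is +2.5 kcal/mol before the change and after, the same to the tenth.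

Over 202 counted pairs, made of 157 reactions of this class, by size, the median move is 0.4 kcal/mol for a barrier and 0.2 kcal/mol for a gap, and eight gaps of ten move by 0.4 kcal/mol or less; 92 of the pairs have a gap that is called at B3LYP/def2-SVP: at B3LYP-D3(BJ)/def2-SVP the order is kept in 88 of these, turned round in none and too close to call in 4; the count takes in this pair too.

Turning to a further pair of the class, the gap at B3LYP/def2-SVP stands for the gap at B3LYP-D3(BJ)/def2-SVP, give or take 0.4 kcal/mol in eight cases of ten; a barrier by itself moves by 0.4 kcal/mol in the median, at least twice as far as a gap (0.2 kcal/mol); the 0.4 kcal/mol comes from the spread of the gaps' moves and says nothing of the error of either level.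

For this pair the gap's move is 0.0 kcal/mol: within the 0.4 kcal/mol that covers eight cases of ten; the ethoxycarbonyl member has the lower barrier at B3LYP/def2-SVP and at B3LYP-D3(BJ)/def2-SVP alike: the order holds.

How often such an estimate holds was counted on some computed cases of the class; for further cases it may hold less often.

The barriers are better taken from ωB97M-V/def2-TZVP, which on the same geometries gives 40.1 kcal/mol for the ethoxycarbonyl member and 40.5 kcal/mol for the 2-methoxyphenyl member. By those values the two barriers are too close to rank.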